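The ring of atoms in which the bonds change, four of them at the saddle point, belongs to this reaction: `C[C:8](=O)[N:9](C)[CH:7]=O>>C[N:9]=[C:7]=O.C[CH:8]=O`. This step is classed by the bonds that change in it: a carbon-hydrogen bond forms, a carbon-hydrogen bond breaks, a carbon-nitrogen bond breaks and a carbon-nitrogen single bond becomes a double bond; the other members are steps that start from one molecule, taken from two public data sets and computed anew, that share this pattern. Membership goes by the changing bonds and by which of them share an atom, not by what else the molecule bears; the largest member has 10 non-hydrogen atoms. The reactant, `C[C:8](=O)[N:9](C)[CH:7]=O`, is one molecule built round N9, which bears three carbon groups: a methyl group, C7 and C8. C7 is the carbon of a formyl group: it carries a doubly bonded oxygen and H7. C8 is the carbon of an acetyl group: it carries a doubly bonded oxygen and a methyl group. Each of these two carbons is joined to N9 by a single bond as drawn, and H7 is the one hydrogen on either of them. The reacting atoms are C7, H7, C8 and N9. In the step, C7-H7 breaks and C8-H7 forms. N9-C8 breaks as well, and the one molecule comes apart into two. N9-C7 rises to a double bond. The new molecules are methyl isocyanate, `C[N:9]=[C:7]=O`, in which C7 bears N9 and its oxygen, each by a double bond, and acetaldehyde, `C[CH:8]=O`, in which C8 bears the former H7 in place of N9. Both barriers count from the minimum at the reactant end of the path, at B3LYP-D3(BJ)/def2-SVP in the gas phase, with geometries and harmonic frequencies of that level; in this class one molecule passes through the saddle point. At absolute zero the vibrations still hold energy, the zero-point energy; its change up to the saddle point corrects the electronic barrier. -4.3 kcal/mol: that is the correction of this step, whose barrier is 70.8 kcal/mol in electronic energy and 66.5 kcal/mol with zero-point energy. Over 83 counted steps of the class: a median correction of -4.1 kcal/mol, -5.1 kcal/mol to -3.6 kcal/mol for four in five; this step's correction lies inside that range. A margin of 1.0 kcal/mol around the electronic barrier less 4.1 kcal/mol took in at least four in five of these steps: keep it for a further step. Tried on this step: 70.8 kcal/mol with 4.1 kcal/mol taken off comes to 66.7 kcal/mol; the calculation gives 66.5 kcal/mol: 0.2 kcal/mol off, inside the margin.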